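Student: What actually changes at the reacting atoms in this step?

Tutor: Start with the groups that sit on those atoms in the drawing, `c1cc[c:3]([O:5]/[CH:9]=[N:4]/C2CCC2)cc1>>c1cc[c:3]([N:4](C2CCC2)[CH:9]=[O:5])cc1`: a phenyl ring is attached through its carbon C3 to O5, and a four-membered cyclobutyl ring is attached to N4. The step drawn here, read from left to right, is a Chapman rearrangement. The reactant holds a chain of four atoms, C3, O5, C9 and N4, in which C9 carries one hydrogen, a single bond to O5 and a double bond to N4. Each of O5 and N4 has two carbon neighbours there. At C3, the bond C3-O5 breaks and the bond C3-N4 forms, so C3 passes from O5 to N4. Between the remaining atoms of the chain, O5-C9 rises to a double bond and C9-N4 drops to a single bond. In the product, N4 bears three carbons: C3 of the phenyl ring, a carbon of the cyclobutyl ring, and C9. O5 is a carbonyl oxygen with C9 as its one neighbour, and with its hydrogen on C9 the product is a formamide.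

The geometries are those optimised in the gas phase, and a solvent model enters by single-point energies on them; one level serves throughout, B3LYP-D3(BJ)/def2-SVP, and the energies are electronic; the zero of every barrier is the reactant at its lowest located minimum. For this step the calculation gives a barrier of 44.9 kcal/mol in the gas phase and of 43.5 kcal/mol in a conductor-like polarizable continuum model of toluene: the change of medium shifts the barrier by -1.4 kcal/mol. Looking at all 151 counted steps of this class, the same change of medium shifts the barrier by -1.1 kcal/mol in the median, and by -1.9 kcal/mol to -0.6 kcal/mol in eight of ten; this step is one of the counted; it lies within that span. As for a further step of this class, the barrier in the conductor-like model of toluene is estimated as the one in the gas phase less 1.1 kcal/mol; the margin on that is 0.8 kcal/mol, the span's greatest distance from the median; no error of a continuum model is in that margin, only the spread of the shift; with 0.8 kcal/mol of margin on 1.1 kcal/mol, eight cases of ten share the sign of the shift, while its size runs from -1.9 kcal/mol to -0.6 kcal/mol. For the step at hand, 44.9 kcal/mol less 1.1 kcal/mol gives 43.8 kcal/mol, while the conductor-like model of toluene gives 43.5 kcal/mol, a distance of 0.3 kcal/mol, inside the margin; had nothing been taken off, 1.4 kcal/mol would lie between the two.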